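`C[C@:9](c1ccccc1)([CH2:7][CH:2]=[CH2:5])[CH:4]=[CH2:6]`

The bonds of this reaction change in a ring of six atoms, C5, C2, C7, C9, C4 and C6, and at the transition state this ring has the shape of a chair. The reactant, `C[C@:9](c1ccccc1)([CH2:7][CH:2]=[CH2:5])[CH:4]=[CH2:6]`, is an open-chain diene built around C9, a saturated carbon that carries four different groups and is therefore a stereogenic centre. Two of these groups take no part in the bond changes and sit directly on the ring: a methyl group and a phenyl group, both on C9. The third is a vinyl group, in which C4 is bonded to C9 and C6 is a methylene end. The fourth is an allyl group, which runs from the methylene carbon C7 through C2 to a second methylene end, C5. C5-C6 forms between the two methylene ends, and C7-C9 breaks, which detaches the allyl group from the stereogenic carbon. In the same step, C5-C2 drops to a single bond, C4-C6 drops to a single bond, C2-C7 rises to a double bond and C9-C4 rises to a double bond. The product, `C/[C:9](c1ccccc1)=[CH:4]\[CH2:6][CH2:5][CH:2]=[CH2:7]`, is again an open-chain diene. C9 is now an alkene carbon and still bears the methyl and phenyl groups. Its partner C4 bears one hydrogen and is linked to the chain of methylene carbons C6 and C5, which ends at C2. C7 has become the methylene end of the other alkene. As drawn, the phenyl group and C6 lie on opposite sides of the double bond between C9 and C4, and the methyl group lies on the same side as C6.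

As drawn, this reaction is a Cope rearrangement; a card of that class is counted over 32 such reactions that we have computed ourselves, each with a path that joins its two ends; all of them are computed here along the path that passes through a chair-shaped saddle point and forms the new stereogenic double bond in the (E) form, start from a 3,3-disubstituted 1,5-diene, and vary in the second group on the saturated carbon that bears a methyl group. A barrier counts from the minimum at the reactant end of the path; all energies are electronic, at ωB97M-V/def2-TZVP//B3LYP-D3(BJ)/def2-SVP in the gas phase. On the card the middle eight tenths of the barriers run from 33.5 kcal/mol to 37.9 kcal/mol, around a median of 35.0 kcal/mol. How far such an estimate carries, the members show: left out in turn and given the median of the others, they are missed by 1.7 kcal/mol on the mean; for 59% of them the estimate lies within two kcal/mol. Made without this reaction, the estimate is 34.9 kcal/mol. The barrier from the calculation itself is 36.1 kcal/mol. That lies inside the span of the card's middle eight tenths. At 1.2 kcal/mol too low, the estimate's miss is about as large as the card's mean error of 1.7 kcal/mol. At the saddle point, C5-C6: between 2.13 Å and 2.23 Å in eight of ten of the card's reactions, 2.19 Å by the card's estimate, 2.21 Å in the calculation; C7-C9: between 2.11 Å and 2.17 Å in eight of ten of the card's reactions, 2.13 Å by the card's estimate, 2.16 Å in the calculation. Judged by how far the bond changes have come, the transition state is central.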